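The methyl member: `O=C1CC[N+:2](=[CH2:3])[N-:4]1.C[CH:6]=[CH2:5]>>C[C@@H:6]1[N:4]2C(=O)CC[N:2]2[CH2:3][CH2:5]1`. The methylcarbamoyl member: `O=C1CC[N+:2](=[CH2:3])[N-:4]1.CNC(=O)[CH:6]=[CH2:5]>>CNC(=O)[C@@H:6]1[N:4]2C(=O)CC[N:2]2[CH2:3][CH2:5]1`.

Taken from left to right as drawn, each of the two reactions is a 1,3-dipolar cycloaddition of an azomethine imine to an alkene.

Same in both reactions: the azomethine imine `[CH2:3]=[N+:2]1CCC(=O)[N-:4]1` stands on the left-hand side, a five-membered ring with a carbonyl group and two adjacent ring nitrogens. N2 carries the formal positive charge and a double bond to the exocyclic methylene carbon C3; N4 carries the formal negative charge. Its partner is an alkene with the double bond C5-C6, where C5 is the unsubstituted methylene end and C6 bears the group: `[CH2:5]=[CH:6]C` in the methyl member, `[CH2:5]=[CH:6]C(=O)NC` in the methylcarbamoyl member. The right-hand side of each reaction is a single molecule, two five-membered rings sharing the nitrogen-nitrogen bond. It has two bonds that the left-hand side lacks: C3-C5 and N4-C6 are new bonds. N2-C3 drops to a single bond, C5-C6 drops to a single bond, and the formal charges on N2 and N4 are gone. The one changed group is on C6: a methyl group in the methyl member, a methylcarbamoyl group, attached through its carbonyl carbon, in the methylcarbamoyl member. C6 is itself an atom whose bonds change. The group stands directly on it on each side: on an alkene carbon at left, on a ring carbon bonded to N4 and C5 at right.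

Structures are not part of the comparison: reactants and products are the gas-phase ones in both media; the reaction energies compared are electronic ones, from the single level B3LYP-D3(BJ)/def2-SVP; which member has the lower, that is the more negative, reaction energy is said only for differences above 1.0 kcal/mol; both reaction energies are defined alike: the difference between the separate, relaxed molecules of the two sides, with the left-hand side subtracted.

In the gas phase the reaction energy of the methyl member is -44.6 kcal/mol and that of the methylcarbamoyl member -48.8 kcal/mol; the methylcarbamoyl member's reaction energy is the lower of the two, by 4.2 kcal/mol.

The methyl member has a reaction energy of -41.2 kcal/mol in a conductor-like polarizable continuum model of toluene, the methylcarbamoyl member one of -42.8 kcal/mol; the methylcarbamoyl member's reaction energy is the lower of the two, by 1.6 kcal/mol.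

On paper, the methylcarbamoyl member's reaction forwards and the methyl member's backwards add up to an exchange, whose energy is the methylcarbamoyl member's reaction energy less the methyl member's.

Putting the conductor-like model of toluene in place of the gas phase shifts the methyl member's reaction energy by +3.4 kcal/mol and the methylcarbamoyl member's by +6.0 kcal/mol; with its sign, the difference is -4.2 kcal/mol before and -1.6 kcal/mol after the change, 2.6 kcal/mol apart.

From 303 reactions of this class 288 pairs were formed and counted: the median sizes are 2.9 kcal/mol for the shift of a reaction energy and 0.4 kcal/mol for the change of a difference; in eight pairs out of ten the change stays at 0.8 kcal/mol or less; 200 pairs can be ranked in the gas phase, and in the conductor-like model of toluene the ranking is unchanged in 184, reversed in none and lost, as too close, in 16; this pair was itself counted for the class.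

For one more pair from the class, the difference in the gas phase is kept as the estimate in the conductor-like model of toluene, with 0.8 kcal/mol either way covering eight cases out of ten; the ranking is kept in 184 of 200 ranked pairs; single reaction energies are shifted at least twice as much, 2.9 kcal/mol against 0.4 kcal/mol in the median; the 0.8 kcal/mol reflects how the differences scatter, not how accurate the continuum model is.

For this pair the rule is off by 2.6 kcal/mol, a miss outside the 0.8 kcal/mol that covers eight pairs in ten; the methylcarbamoyl member stays the lower member, in the gas phase and in the conductor-like model of toluene.

How often such an estimate holds was counted on some computed cases of the class; for further cases it may hold less often.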